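The question is which bonds have to be made and broken in `FC(F)(F)[C:9]#[N+:5][O-:2].C[C:7](C)=[N:6]C(F)(F)F>>C[C:7]1(C)[O:2][N:5]=[C:9](C(F)(F)F)[N:6]1C(F)(F)F`, and how high the barrier of this step stands. Two bonds have to be made: C9-N6 and O2-C7. Breaking here means losing bond order: C9-N5, a triple bond as drawn, becomes a double bond, and N6-C7 drops to a single bond. The step drawn here, read from left to right, is a 1,3-dipolar cycloaddition of a nitrile oxide to an imine. The left-hand molecule, `[O-:2][N+:5]#[C:9]C(F)(F)F`, is the nitrile oxide. Its three-atom chain runs C9, N5, O2: C9 is joined to N5 by the triple bond and carries a trifluoromethyl group, N5 bears the formal positive charge, and O2, singly bonded to N5, bears the formal negative charge. The right-hand molecule, `C[C:7](C)=[N:6]C(F)(F)F`, is the imine. Its carbon, C7, carries two methyl groups and is joined to N6 by the double bond; N6 carries a trifluoromethyl group as its other substituent. Neither reacting atom of the imine bears a hydrogen. The pairing of the ends is fixed by the drawing: the carbon end of the chain, C9, meets the nitrogen of the imine, N6, and the oxygen end, O2, meets the carbon of the imine, C7. At the saddle point the reacting atoms form a ring of five atoms. The product, `C[C:7]1(C)[O:2][N:5]=[C:9](C(F)(F)F)[N:6]1C(F)(F)F`, holds a ring of five atoms closed by the two new bonds. In it C7 bears O2, N6 and its two methyl groups; C9 keeps its trifluoromethyl group and has N6 as a new neighbour; N6 bears three single bonds, and the formal charges on N5 and O2 are gone. Gas phase, electronic energies, barriers from the separated molecules; the geometries come from B3LYP-D3(BJ)/def2-SVP. 13.9 kcal/mol at B3LYP/def2-SVP, 6.4 kcal/mol at B3LYP-D3(BJ)/def2-SVP: this step's barrier moves by -7.5 kcal/mol between the two. Of its class 57 steps are computed alike: for them that move has a median of -7.9 kcal/mol, and eight of ten lie between -9.2 kcal/mol and -5.7 kcal/mol: this step lies inside that span. For a next step of this class computed alike: add the class's median to the barrier at B3LYP/def2-SVP and allow for 2.2 kcal/mol: in eight of ten or more of these steps the sum lay that near the barrier at B3LYP-D3(BJ)/def2-SVP. This step's own sum, 6.0 kcal/mol, misses its barrier at B3LYP-D3(BJ)/def2-SVP by 0.4 kcal/mol: within the allowance; with nothing added the two barriers lie 7.5 kcal/mol apart; this step is one of the 57 steps counted.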